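`Fc1ccccc1[C:1]1(c2ccccc2F)[N:5]=[N:9][CH2:4][S:8]1`

Two ortho-fluorophenyl groups sit on C1, the quaternary ring carbon, and two hydrogens sit on C4, in the reaction `Fc1ccccc1[C:1]1(c2ccccc2F)[N:5]=[N:9][CH2:4][S:8]1>>Fc1ccccc1[C-:1](c1ccccc1F)[S+:8]=[CH2:4].[N:5]#[N:9]`. As drawn, from left to right, this step is a loss of dinitrogen from a 2,5-dihydro-1,3,4-thiadiazole to a reactive thiocarbonyl ylide, which goes on to a thiirane in the Barton-Kellogg olefination. The reactant is a five-membered ring, read in the order C1, N5, N9, C4, S8. C1 carries the two aryl groups and is bonded to N5 and to S8, which places a nitrogen and a sulfur on the same carbon. Each fluorine stands on the aryl position next to the carbon attached to C1. N5 and N9 are joined by a double bond, and neither nitrogen bears a hydrogen or a substituent. C4 is a methylene carbon between N9 and S8. S8 is a divalent ring sulfur linked to C1 and C4, uncharged as drawn. C4-N9 and N5-C1 are the two bonds that hold the nitrogen pair in the ring, and both break in this step. N5-N9 rises to a triple bond, and these two atoms make up dinitrogen, `N#N`. C4-S8 rises to a double bond. The organic product `[CH2:4]=[S+:8][C-:1](c1ccccc1F)c1ccccc1F` is open-chain: C1 bears a formal negative charge beside its two aryl groups, S8 bears a formal positive charge, and C4 is a terminal methylene group. Harmonic frequencies, geometries and energies all come from B3LYP-D3(BJ)/def2-SVP, gas phase; both barriers are heights above the reactant at its lowest located minimum; throughout this class one molecule passes through the saddle point. At absolute zero the vibrations still hold energy, the zero-point energy; its change up to the saddle point corrects the electronic barrier. With zero-point energy the barrier of this step reads 17.4 kcal/mol, in electronic energy 19.8 kcal/mol: they differ by the correction, -2.4 kcal/mol. -2.5 kcal/mol is the median correction over 36 of the class's steps, and -2.8 kcal/mol to -2.3 kcal/mol holds four in five of them; the step told here lies inside that range. For a further step of the class: its electronic barrier less 2.5 kcal/mol, margin 0.3 kcal/mol: enough in at least four of five counted steps. Here: 19.8 kcal/mol less 2.5 kcal/mol leaves 17.3 kcal/mol, against 17.4 kcal/mol computed: 0.1 kcal/mol apart, inside the margin.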